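`N#CC[N:3]=[N+:8]=[N-:9].CC(=O)C1=CC(=O)[CH:2]=[CH:7]C1=O`

On one side stands an azide whose end nitrogen N3 carries a methylene group, and that methylene group carries a cyano group. On the other side stands a six-membered ring with two ring carbonyl groups and an acetyl group on a ring carbon. C2 and C7 each carry one hydrogen, and each is bonded to a ring carbonyl carbon. The reaction as drawn is `N#CC[N:3]=[N+:8]=[N-:9].CC(=O)C1=CC(=O)[CH:2]=[CH:7]C1=O>>CC(=O)C1=CC(=O)[C@@H:2]2[N:3](CC#N)[N:8]=[N:9][C@@H:7]2C1=O`.

The step drawn here, read from left to right, is a 1,3-dipolar cycloaddition of an azide to an alkene.

N3-C2 and N9-C7 are the new bonds, C2-C7 drops to a single bond, and N3-N8 drops to a single bond. A five-membered ring holding C2, N3, N8, N9 and C7 now shares an edge with the six-membered ring. At the saddle point the reacting atoms form a ring of five atoms.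

The saddle point and the minima on both sides were optimised at B3LYP-D3(BJ)/def2-SVP, and every other level here is a single point on those geometries. How high is the barrier at each level? And how far does each single point stand from the level of the geometries?

For the energies, unless something else is named, an energy here is an electronic energy at B3LYP-D3(BJ)/def2-SVP in the gas phase and a barrier is counted from the separated molecules. The level of the geometries gives a barrier that comes to 7.8 kcal/mol above the separated molecules, in electronic energy at B3LYP-D3(BJ)/def2-SVP in the gas phase.

Two single points share one functional and differ in basis set. The calculation returns a barrier that comes to 16.9 kcal/mol above the separated molecules, in electronic energy at B3LYP/6-31G(d)//B3LYP-D3(BJ)/def2-SVP in the gas phase. The second basis set brings a barrier that comes to 17.8 kcal/mol above the separated molecules, in electronic energy at B3LYP/def2-SVP//B3LYP-D3(BJ)/def2-SVP in the gas phase.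

Three levels remain, each with a functional of its own. One of them shows a barrier that comes to 11.0 kcal/mol above the separated molecules, in electronic energy at PBE0-D3(BJ)/def2-TZVP//B3LYP-D3(BJ)/def2-SVP in the gas phase. The next yields a barrier that comes to 12.0 kcal/mol above the separated molecules, in electronic energy at M06-2X/6-311+G(d,p)//B3LYP-D3(BJ)/def2-SVP in the gas phase. The third has a barrier that comes to 12.9 kcal/mol above the separated molecules, in electronic energy at ωB97X-D/6-311+G(d,p)//B3LYP-D3(BJ)/def2-SVP in the gas phase.

What does the whole step come to, from the separate molecules to the product? The level of the geometries assigns it a -21.6 kcal/mol reaction energy between the separate, relaxed molecules of the two sides, in electronic energy at B3LYP-D3(BJ)/def2-SVP in the gas phase. The two basis sets of the shared functional give a -14.7 kcal/mol reaction energy between the separate, relaxed molecules of the two sides, in electronic energy at B3LYP/6-31G(d)//B3LYP-D3(BJ)/def2-SVP in the gas phase and a -13.8 kcal/mol reaction energy between the separate, relaxed molecules of the two sides, in electronic energy at B3LYP/def2-SVP//B3LYP-D3(BJ)/def2-SVP in the gas phase. The computed step then stands at a -24.2 kcal/mol reaction energy between the separate, relaxed molecules of the two sides, in electronic energy at PBE0-D3(BJ)/def2-TZVP//B3LYP-D3(BJ)/def2-SVP in the gas phase. Next comes a -25.6 kcal/mol reaction energy between the separate, relaxed molecules of the two sides, in electronic energy at M06-2X/6-311+G(d,p)//B3LYP-D3(BJ)/def2-SVP in the gas phase, and the third of these levels has a -25.9 kcal/mol reaction energy between the separate, relaxed molecules of the two sides, in electronic energy at ωB97X-D/6-311+G(d,p)//B3LYP-D3(BJ)/def2-SVP in the gas phase.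

That leaves the distance of each barrier from the level of the geometries, taken in the same order. For the opening basis set, going from B3LYP-D3(BJ)/def2-SVP to B3LYP/6-31G(d)//B3LYP-D3(BJ)/def2-SVP, in electronic energy in the gas phase, raises the barrier, counted from the separated molecules, by 9.1 kcal/mol (this shift includes the effect of dropping the dispersion correction). For the second basis set, going from B3LYP-D3(BJ)/def2-SVP to B3LYP/def2-SVP//B3LYP-D3(BJ)/def2-SVP, in electronic energy in the gas phase, raises the barrier, counted from the separated molecules, by 10.0 kcal/mol. Among the levels with functionals of their own, going from B3LYP-D3(BJ)/def2-SVP to PBE0-D3(BJ)/def2-TZVP//B3LYP-D3(BJ)/def2-SVP, in electronic energy in the gas phase, raises the barrier, counted from the separated molecules, by 3.2 kcal/mol. Next, going from B3LYP-D3(BJ)/def2-SVP to M06-2X/6-311+G(d,p)//B3LYP-D3(BJ)/def2-SVP, in electronic energy in the gas phase, raises the barrier, counted from the separated molecules, by 4.2 kcal/mol. Finally, going from B3LYP-D3(BJ)/def2-SVP to ωB97X-D/6-311+G(d,p)//B3LYP-D3(BJ)/def2-SVP, in electronic energy in the gas phase, raises the barrier, counted from the separated molecules, by 5.1 kcal/mol.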